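Question: for the step below, how high is the barrier, and what does each change of level do to it when the geometries stay the same?

The structures are `C[S@:8](=[O:4])[S:1][CH:7](c1ccncc1)c1ccncc1>>C[S:8][OH:4].c1cc([C:7](c2ccncc2)=[S:1])ccn1`. On the left, S8 carries a methyl group and a doubly bonded oxygen, O4, and it is bonded to a second sulfur, S1. S1 is bonded to C7, and C7 carries two pyridine rings and the hydrogen H7. Reading across to the right, H7-O4 forms, H7-C7 breaks and S1-S8 breaks. C7-S1 rises to a double bond, and S8-O4 drops to a single bond. The right side therefore holds two molecules: `C[S:8][OH:4]` with S8, O4 and H7, and `[S:1]=[C:7](c1ccncc1)c1ccncc1` with C7 and S1.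

The step drawn here, read from left to right, is a syn elimination of a thiosulfinate over five centres, giving a thiocarbonyl compound and a sulfenic acid.

At the saddle point the reacting atoms H7, O4, S8, S1 and C7 form a ring of five atoms. That saddle point and the minima on both sides were optimised at B3LYP-D3(BJ)/def2-SVP, and each other level here is a single point on those geometries. How high is the barrier at each level, and where does the reaction energy stand? Unless something else is named, an energy here is an electronic energy at B3LYP-D3(BJ)/def2-SVP in the gas phase, and a barrier is counted from the reactant at its lowest located minimum.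

What does the first single point do to the barrier? Set against B3LYP-D3(BJ)/def2-SVP, M06-2X/6-311+G(d,p)//B3LYP-D3(BJ)/def2-SVP raises the barrier, counted from the reactant at its lowest located minimum, by 3.3 kcal/mol, both in electronic energy in the gas phase. And the second? Here, set against B3LYP-D3(BJ)/def2-SVP, PBE0-D3(BJ)/def2-TZVP//B3LYP-D3(BJ)/def2-SVP raises the barrier, counted from the reactant at its lowest located minimum, by 6.9 kcal/mol, both in electronic energy in the gas phase. The third single point completes the set: set against B3LYP-D3(BJ)/def2-SVP, ωB97M-V/def2-TZVP//B3LYP-D3(BJ)/def2-SVP raises the barrier, counted from the reactant at its lowest located minimum, by 10.5 kcal/mol, both in electronic energy in the gas phase.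

As for the barriers themselves, on the geometries optimised at B3LYP-D3(BJ)/def2-SVP, the saddle point's and those of the minima on both sides, the barrier in electronic energy above the reactant at its lowest located minimum in the gas phase comes to 12.7 kcal/mol at B3LYP-D3(BJ)/def2-SVP, 16.0 kcal/mol at M06-2X/6-311+G(d,p), 19.6 kcal/mol at PBE0-D3(BJ)/def2-TZVP and 23.2 kcal/mol at ωB97M-V/def2-TZVP.

Now the two sides as separate molecules. The geometry's own level has a reaction energy in electronic energy between the separate, relaxed molecules of the two sides at B3LYP-D3(BJ)/def2-SVP in the gas phase that comes to 11.3 kcal/mol. The first single point gives a reaction energy in electronic energy between the separate, relaxed molecules of the two sides at M06-2X/6-311+G(d,p)//B3LYP-D3(BJ)/def2-SVP in the gas phase that comes to 6.0 kcal/mol. The second gives a reaction energy in electronic energy between the separate, relaxed molecules of the two sides at PBE0-D3(BJ)/def2-TZVP//B3LYP-D3(BJ)/def2-SVP in the gas phase that comes to 21.9 kcal/mol. The third gives a reaction energy in electronic energy between the separate, relaxed molecules of the two sides at ωB97M-V/def2-TZVP//B3LYP-D3(BJ)/def2-SVP in the gas phase that comes to 17.6 kcal/mol.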